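Picture what the forecaster had on the desk: the drawn structures, the list of bonds that change, and the question. It had no energy, no geometry and no frequency. You are in the same position for the next minute, so look at the reactant `C[CH2:7][C:6](C)(C)[NH:9][CH2:1]O` with me.

What has to happen? C1 carries a hydroxyl group and the hydrogen H1, and it is bonded to N9. N9 is bonded to C6, which bears two methyl groups and the ethyl group that begins at C7. In the drawn reaction C1-H1 breaks, C6-C7 breaks, and C7-H1 forms. The ethyl group leaves as `CC`, and what remains is `C[C-:6](C)/[NH+:9]=[CH:1]\O`, drawn with a negative formal charge on C6 and a positive one on N9.

How did the forecaster go on from there? The forecaster reasoned that H1 would have to travel along a bent path within a cyclic arrangement of H1, C1, N9, C6 and C7. It reasoned that a plain alkyl methylene should be a poor taker of that hydrogen. The forecaster thought that the two methyl groups would work against negative charge on C6, and that nitrogen and the hydroxyl group could give only some relief. Turning a neutral saturated molecule into a charge-separated one plus ethane was expected to cost a great deal of energy. The forecaster concluded that the barrier should be very high and that the transition state should be late. It expected C6-C7 to be mostly broken there, and it expected C7-H1 to be on its way to formation.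

Now the calculation, beginning with geometry. Where is the hydrogen at the saddle point? The optimised structure has C7-H1 measuring 1.49 Å at the transition state and C1-H1 measuring 1.30 Å. For the new bond to hydrogen, the forecast of 1.45 Å for C7-H1 is 0.04 Å shorter than the calculated value and counts as a hit. And the carbon-carbon bond? It starts with C6-C7 measuring 1.55 Å at the reactant end of the path, and the saddle point shows C6-C7 measuring 2.67 Å at the transition state. The forecast of 2.25 Å for C6-C7 is 0.42 Å shorter than the calculated value.

How high is the saddle point? One word on conventions: barriers are counted from the minimum at the reactant end of the path; unless something else is named they are given in electronic energy, in the gas phase, at ωB97M-V/def2-TZVP//B3LYP-D3(BJ)/def2-SVP. The climb comes out as an 87.4 kcal/mol barrier in electronic energy above the minimum at the reactant end of the path at ωB97M-V/def2-TZVP//B3LYP-D3(BJ)/def2-SVP in the gas phase. On that height, the blind forecast of 76.0 kcal/mol for the barrier in electronic energy above the minimum at the reactant end of the path at ωB97M-V/def2-TZVP//B3LYP-D3(BJ)/def2-SVP in the gas phase lies 11.4 kcal/mol under the calculated value.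

How far have the bonds come? Here the bond orders are of Wiberg's kind, in the IAO basis and the charges are IAO charges, at B3LYP-D3(BJ)/def2-SVP. In these terms C6-C7 has made 69% of its change in bond order at the transition state, while C7-H1 has made 42% of its change in bond order and C1-H1 has made 41% of its change in bond order. Across them, the three forming and breaking bonds have made 51% of their change in bond order on average. Regarding the place of the saddle point on the path, the blind forecast that the transition state would be late does not hold: the saddle point is central.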